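We draw `N#C[C@H]1[O:6][C@H:4]2C[C@@H:1]12>>N#C[C@H]1[O+:6]=[C-:4]C[CH2:1]1` and call it the first reaction. Let us take the named atoms one at a time. C1 is a ring carbon that bears one hydrogen and is bonded to the carbon holding the cyano group, to an unlabelled methylene carbon and to C4. C4 is a ring carbon too: it bears H4 and is bonded to O6, to that same methylene carbon and to C1. O6 is the ring oxygen, with two single bonds, one to C4 and one to the cyano-bearing carbon. H4 is the hydrogen on C4. Walking round the drawing, we find two rings that share the edge between C1 and C4: a three-membered ring of C1, C4 and the methylene carbon, and a four-membered ring of C1, C4, O6 and the cyano-bearing carbon.

Now we read the right-hand side. C4-H4 breaks, C4-C1 breaks, and C1-H4 forms. H4 therefore sits on C1, which ends up with two hydrogens. O6-C4 rises to a double bond in the drawing, with a formal plus on O6 and a formal minus on C4. With the shared edge gone, the ring atoms stand in one five-membered ring: O6, C4, the methylene carbon, C1 and the cyano-bearing carbon. What is there at the end that was absent at the start? A ring carbon, C4, with two neighbours and no hydrogen. The cyano-bearing carbon keeps all its neighbours, and the cyano group stays where it was.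

We write `C/[N:8]=[C:10](\C)[C:2](=O)O>>C/[N+:8]([C:2](=O)O)=[C-:10]\C` beneath it and call it the second reaction. N8 is a nitrogen with a methyl group and a double bond to C10. C10 stands at the other end of that double bond and bears a methyl group and C2. C2 is the carbon of a carboxylic acid group, with its carbonyl oxygen and its hydroxyl oxygen. This drawing is an open chain, with no ring in it.

On the right-hand side, C2-C10 breaks and C2-N8 forms. The whole carboxylic acid group has passed from the carbon to the neighbouring nitrogen. N8 now bears its methyl group and C2, and it carries a formal plus. C10 bears its methyl group and N8 alone, and it carries a formal minus. A double line joins N8 and C10 on both sides of the drawing. Inside the acid group and the two methyl groups, the drawing stays as it was.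

Now we look across the board. In the first reaction two bonds break and one forms; in the second reaction one breaks and one forms. In each, something passes between two neighbouring atoms: a hydrogen in the first reaction, a carboxylic acid group in the second. Each right-hand side ends with a formal plus on a heteroatom doubly bonded to a carbon with a formal minus. The first reaction starts from a bicycle with a cyano group, and all its hydrogens sit on ring carbons. The second starts from an open chain, and its hydrogens sit on the two methyl groups and on the hydroxyl oxygen. The first reaction opens a ring fusion; the second has no ring to open.

Reading across the two drawings once more, in the first reaction a hydrogen is among the atoms whose bonds form or break, in the second reaction none is; both start from one molecule and end as one; the two are paired because their electronic barriers lie within 5.0 kcal/mol, their heavy atoms within three, they share no molecule and are not of one class.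

The level is ωB97M-V/def2-TZVP on geometries from B3LYP-D3(BJ)/def2-SVP in the gas phase throughout; each barrier is counted from the minimum at the reactant end of the path. Zero-point and thermal terms come from a frequency calculation at B3LYP-D3(BJ)/def2-SVP, at 298.15 K.

The barrier of the first reaction, kind by kind, in kcal/mol: 59.2 (electronic energy), 55.9 (with zero-point energy), 55.9 (enthalpy), 55.9 (free energy, harmonic, 1 atm), 55.9 (free energy, low modes after Grimme, 1 M). The second reaction's barrier in kcal/mol: electronic energy 61.1; with zero-point energy 59.2; enthalpy 59.1; free energy (harmonic, 1 atm) 59.9; free energy (low modes after Grimme, 1 M) 59.4.

A move of the standard state from 1 atm to 1 M changes neither free-energy barrier: one species goes in and one saddle point comes out in each reaction. The low modes' treatment after Grimme moves the first reaction's barrier by 0.0 and the second's by -0.5 kcal/mol in the last step, apart from the standard state.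

In electronic energy the second reaction's barrier is the higher by 1.9 kcal/mol, in free energy (low modes after Grimme, 1 M) by 3.5 kcal/mol: the gap has grown by 1.6 kcal/mol. Step by step, the first reaction's barrier less the second's changes by -1.4 with zero-point energy, by +0.1 on the way to enthalpy, by -0.8 on the way to free energy and by +0.5 kcal/mol in the last step; a plus raises the first reaction's barrier against the second's. No other step moves the gap as far as zero-point energy does; that step leads in 74 of every 100 pairs of this kind (a hydrogen at the changing bonds in one reaction alone; both from one molecule to one) chosen as this one is, computed alike, in which one step leads at all. Adding zero-point energy moves the first reaction's barrier by -3.3 and the second reaction's by -1.9 kcal/mol: the first reaction's step is the lower.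

The bond C4-H4 sits on the ring carbon that also carries O6 and belongs to both the three-membered and the four-membered ring. Counted off the drawings, the first reaction has five bonds to hydrogen at its start and the second seven. The first reaction has five modes above 2,500 cm-1 in the reactant and four at the saddle point; the second has seven and seven; in both the first count equals the number of bonds to hydrogen atoms; C4-H4, the one bond to hydrogen that breaks in the first reaction, stands beside one such mode that is missing at its saddle point; the second reaction has no bond to hydrogen that breaks and keeps every such mode. The modes above 2,500 cm-1 move the first reaction's barrier by -4.7 and the second's by +0.1 kcal/mol: the first reaction's part is the lower; all other modes together move the first's by +1.4 and the second's by -2.0 kcal/mol.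

The zero-point step is the lower where a hydrogen is among the atoms whose bonds form or break, as in 79 of 100 pairs of this kind; here every pair of the kind is counted, whichever step leads, and only the two zero-point steps are compared. The modes above 2,500 cm-1 are the stretches of the bonds to hydrogen; in the first reaction the hydrogen whose bond breaks has no such stretch at the saddle point, and that stretch's zero-point energy comes off the barrier; all other modes together close again 3.4 kcal/mol of the gap of 4.8 kcal/mol that the modes above 2,500 cm-1 put between the two zero-point steps.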